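On seeing `C=CC[N:6]=[N+:7]=[N-:5].C[C:1](C(=O)C(F)(F)F)=[CH2:2]>>C=CC[N:6]1[N:7]=[N:5][CH2:2][C@:1]1(C)C(=O)C(F)(F)F`, the forecaster reasoned that the trifluoroacetyl group should pull electron density out of the carbon-carbon double bond. The step drawn here, read from left to right, is a 1,3-dipolar cycloaddition of an azide to an alkene. Partner A is `C=CC[N:6]=[N+:7]=[N-:5]`, which bears N5, N6 and N7, and partner B is `[CH2:2]=[C:1](C)C(=O)C(F)(F)F`, which bears C1 and C2. Two bonds must form, N6-C1 and N5-C2, and they close a ring of five atoms with N7 between N6 and N5. C1 bears a methyl group and the trifluoroacetyl group, and N6 bears the allyl group.

The forecaster reasoned that the filled orbital of the azide should donate into the empty orbital of the alkene. It reasoned that this empty orbital should have its largest coefficient on C2, and it mistook N5 for the most nucleophilic end of the azide, which is in fact the substituted nitrogen, N6. The forecaster therefore expected N5-C2 to be the shorter of the two forming bonds at the transition state. The forecaster reasoned that N6-C1 should stay the longer one, since N6 would carry the allyl group and C1 would have to become a quaternary centre. It also judged C1 the less electrophilic carbon. The trifluoroacetyl group was expected to ease the barrier. The forecaster reasoned that the quaternary centre and the alkyl azide should work against that easing. One forming bond should be partly made and the other just beginning, and the forecaster concluded that the transition state should be central.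

The calculation locates a saddle point with a single imaginary frequency of 387i cm-1, and along the path the bonds change in one stage. The imaginary mode divides its motion between the two forming bonds. N6-C1 makes up 32% of the stretching of the two forming bonds in the imaginary mode, and N5-C2 makes up 68% of the stretching of the two forming bonds in the imaginary mode. At the transition state the carbonyl of the trifluoroacetyl group is s-trans to the C1-C2 double bond, and the reacting atoms form a ring of five atoms. Next come the lengths of the two forming bonds. The optimised structure has N6-C1 at 2.18 Å at the transition state. The forecast of 2.45 Å for N6-C1 was 0.27 Å too long. For the other forming bond the structure shows N5-C2 at 2.01 Å. The forecast of 2.10 Å for N5-C2 was 0.09 Å too long, which counts as a hit. The finished ring has N6-C1 at 1.47 Å at the product end of the path and N5-C2 at 1.48 Å.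

How far the bonds have come is a question of electron count between the atoms. By bond order is meant the Wiberg bond order in the IAO basis, by charge the IAO charge, at B3LYP-D3(BJ)/def2-SVP. The forming bonds show N6-C1 with a bond order of 0.28 at the transition state and N5-C2 with a bond order of 0.45. The azide chain and the alkene carbons carry N6-N7 with a bond order of 1.46, C1-C2 with a bond order of 1.43 and N7-N5 with a bond order of 2.03. N6-C1 has made 30% of its change in bond order, and N5-C2 has made 45% of its change in bond order. The two forming bonds have made 37% of their change in bond order on average. The calculation adds a synchronicity of 0.79 at the transition state. The blind forecast that the transition state would be central does not hold: the transition state is early.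

The energies come last. The level is ωB97M-V/def2-TZVP//B3LYP-D3(BJ)/def2-SVP in the gas phase and the energies are given in electronic energy, unless something else is named; a barrier is counted from the complex of the two partners. Between the ends of the path stands a reaction energy of -21.9 kcal/mol in electronic energy between the minima at the two ends of the path at ωB97M-V/def2-TZVP//B3LYP-D3(BJ)/def2-SVP in the gas phase. The energy of the saddle point splits into distortion of each molecule and interaction between them. The electronic distortion energy of partner B at B3LYP-D3(BJ)/def2-SVP in the gas phase, 8.4 kcal/mol, is smaller than that of partner A, 24.5 kcal/mol. The 24.5 kcal/mol of electronic energy to distort partner A, the 8.4 kcal/mol of electronic energy to distort partner B and the electronic interaction energy of -24.2 kcal/mol between them add up to the barrier of 8.7 kcal/mol in electronic energy above the separated molecules at B3LYP-D3(BJ)/def2-SVP in the gas phase. The calculation puts the climb itself at a barrier of 22.1 kcal/mol in electronic energy above the complex of the two partners at ωB97M-V/def2-TZVP//B3LYP-D3(BJ)/def2-SVP in the gas phase. The blind forecast of 16.5 kcal/mol for the barrier in electronic energy above the complex of the two partners at ωB97M-V/def2-TZVP//B3LYP-D3(BJ)/def2-SVP in the gas phase was 5.6 kcal/mol too low.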